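Start at the reactant end of the path, with the one thing a sceptic can check by eye, the drawing: `COC(=O)C[N+:5]([B-:4](F)(F)[CH2:1][CH:6]=[CH2:7])=[CH2:9]>>COC(=O)C[N:5]([B:4](F)F)[CH2:9][CH2:7][CH:6]=[CH2:1]`.

As drawn, from left to right, this step is a transfer of the allyl group from boron to the imine carbon within the adduct of an allylborane with an imine, over a ring of six, giving an aminoborane.

Check it atom by atom. On the left, B4 holds two fluorine atoms, the carbon C1 of the chain C1, C6, C7, and the nitrogen N5. N5 carries, besides B4, the methylene carbon C9 through a double bond and a carbon arm that ends in the ester group. B4 bears a formal negative charge and N5 a formal positive one. In the chain, C6 and C7 are doubly bonded, and C7 stands at the open end. On the right, both formal charges are gone. C7-C9 forms and C1-B4 breaks. C6-C1 rises to a double bond. C7-C6 drops to a single bond, and N5-C9 drops to a single bond. B4-N5 is drawn single on both sides. Trace the loop by its labels: C1 to B4, B4 to N5, N5 to C9, C9 to C7, C7 to C6, C6 back to C1. That makes six atoms.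

Numbers need their terms of account before a sceptic accepts any of them: energies are given in electronic energy at B3LYP-D3(BJ)/def2-SVP in the gas phase and a barrier is counted from the minimum at the reactant end of the path, unless something else is named. Likewise, charges are IAO charges and bond orders are Wiberg bond orders in the IAO basis.

What do C7-C9 and C1-B4 look like at the opening of the stretch? At 2% of the stretch of the path in which the bonds change, the electronic energy at B3LYP-D3(BJ)/def2-SVP in the gas phase is 1.0 kcal/mol above the minimum at the reactant end of the path, with C7-C9 at 2.69 Å (bond order 0.10), C1-B4 at 1.67 Å (0.80).

Now the pass itself, in the ring through C1, B4, N5, C9, C7 and C6. How high is it? The calculation finds a 4.4 kcal/mol barrier at B3LYP-D3(BJ)/def2-SVP in the gas phase, in electronic energy, above the minimum at the reactant end of the path. Beside it stands a 7.1 kcal/mol barrier at ωB97M-V/def2-TZVP//B3LYP-D3(BJ)/def2-SVP in the gas phase, in electronic energy, above the minimum at the reactant end of the path.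

The six atoms C1, B4, N5, C9, C7 and C6 lie in a chair at the transition state. Where along the stretch does that transition state lie? 38% of the stretch of the path in which the bonds change lies before the transition state. How far have the bond changes come there? Judged by how far the bond changes have come at the transition state, 33% on average (under 40% early, over 60% late), the transition state is early; the per cent of the stretch says where it lies on the way, which is another measure. The path has a single stage.

Trust C1-B4 only once its number is in view: what do it and C7-C9 look like at the close of the stretch? At 99% of the stretch of the path in which the bonds change, the electronic energy at B3LYP-D3(BJ)/def2-SVP in the gas phase is 20.4 kcal/mol below the minimum at the reactant end of the path, with C7-C9 at 1.56 Å (bond order 0.96), C1-B4 at 2.56 Å (0.07).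

The point at 99% of that stretch is not the path's end: its energy stands 5.3 kcal/mol above the minimum at the product end of the path. The whole step comes out with a -25.7 kcal/mol reaction energy at B3LYP-D3(BJ)/def2-SVP in the gas phase, in electronic energy, between the minima at the two ends of the path.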